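Which bonds have to be made and broken to get from the left side to the right side of `C/[N+:2]([CH2-:7])=[CH:9]\C#N.COC(=O)[CH:6]=[CH2:3]>>COC(=O)[C@@H:6]1[C@H:9](C#N)[N:2](C)[CH2:7][CH2:3]1`?

Two bonds have to be made, C9-C6 and C7-C3, and no bond breaks outright, though C6-C3 drops to a single bond. The step drawn here, read from left to right, is a 1,3-dipolar cycloaddition of an azomethine ylide to an alkene.

Take the ylide `[CH2-:7]/[N+:2](C)=[CH:9]/C#N` atom by atom along its reacting stretch. C7 is a methylene end with a formal negative charge. N2 has a formal positive charge and bears a methyl group. C9 is doubly bonded to N2 and bears the cyano group.

The alkene `[CH2:3]=[CH:6]C(=O)OC` is the other partner. Its C6 bears the ester group, a methoxycarbonyl, and its C3 is an unsubstituted methylene end.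

The product `COC(=O)[C@H:6]1[CH2:3][CH2:7][N:2](C)[C@H:9]1C#N` has a saturated five-membered ring with N2 as its one nitrogen atom. The new bond C9-C6 joins the carbon with the cyano group to the carbon with the ester group, so these two groups stand on adjacent ring atoms. The new bond C7-C3 joins the two methylene ends of the partners. N2 and C7 carry no formal charge on the product side, and the double bond at C9 is gone. C6 and C9 are both stereocentres as drawn, each with one hydrogen.

Geometries, harmonic frequencies and energies are all computed at B3LYP-D3(BJ)/def2-SVP in the gas phase; both reaction energies are differences between the separate, relaxed molecules of the two sides, product side less reactant side; throughout this class two molecules become one; free energies are for ideal gases at 298.15 K, each species at 1 atm. This step's reaction energy: -56.6 kcal/mol in electronic energy, -38.8 kcal/mol in free energy; the correction is +17.8 kcal/mol. The entropy term alone comes to +14.0 kcal/mol: the product is one molecule where two moved and turned freely, and that motion is now vibration; the rest of the correction, +3.8 kcal/mol, is zero-point energy and thermal enthalpy. For the 22,021 computed steps of whatever class in which two molecules become one, the largest with 28 non-hydrogen atoms, the median correction is +18.1 kcal/mol, four in five from +16.1 kcal/mol to +19.7 kcal/mol; where no class is known, add 18.1 kcal/mol to the electronic reaction energy and keep a margin of 2.0 kcal/mol. That margin comes from the classes counted, most of them cycloadditions, and does not hold for every class: many steps that join two molecules add only about 15 kcal/mol. The 449 steps counted for this class have their median correction at +18.7 kcal/mol, and four in five of the corrections lie between +17.6 kcal/mol and +19.7 kcal/mol; the step told here stands inside that range. For a further step of the class: add 18.7 kcal/mol to its electronic reaction energy to obtain the one in free energy; margin 1.1 kcal/mol (how far that range reaches from its median); such a margin covers the correction alone and says nothing of how accurate either reaction energy is. Here the rule by the count of molecules yields -38.5 kcal/mol and the calculation -38.8 kcal/mol: a gap of 0.3 kcal/mol, inside that rule's margin of 2.0 kcal/mol. By the class's rule the estimate is -56.6 kcal/mol plus 18.7 kcal/mol, or -37.9 kcal/mol: a gap of 0.9 kcal/mol to the computed -38.8 kcal/mol, inside that rule's margin of 1.1 kcal/mol; the nearer estimate is the coarser one.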